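The question is how high the barrier of the step `[H]/N=[CH:8]\[C:2](=C)[N:7](N)[NH2:5]>>C=[C:2]=[N:7]N.[H]/N=[CH:8]\[NH2:5]` lies and what its transition state looks like.

The forecaster could see the structures on both sides, the bonds that change, the level and the medium, and could see no number from the calculation. The drawing offers this much. C2 carries a methylene end, the imine carbon C8 and N7, and N7 carries N5 and a second amino group. The fragments on the right are `C=[C:2]=[N:7]N`, which holds C2 and N7, and `[H]/N=[CH:8]\[NH2:5]`, which holds C8 and N5. The carbon fragment keeps its methylene end and the second amino group on N7, and the imine nitrogen stays on C8. So N5-C8 forms, C2-C8 breaks and N7-N5 breaks, while N7-C2 rises to a double bond in the same step. The reacting atoms C2, C8, N5 and N7 make up a ring of four atoms at the transition state.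

The forecaster pictured C8 swinging from C2 toward N5 and N5 detaching from N7. The forecaster reasoned that orbital symmetry should disfavour a purely concerted shift across four centres. Several features were expected to work the other way. The forecaster judged the nitrogen-nitrogen bond to be weak and expected the lone pair on N5 to attack the imine carbon C8. Both products were expected to be well stabilised. The forecaster argued that two strong bonds would still have to be largely broken in a cyclic geometry, here mistakenly counting the weak N7-N5 bond as strong. The forecaster concluded with one definite figure for the barrier from this balance. At the transition state the forming N5-C8 bond should be long but clearly developing, and the breaking N7-N5 bond should be stretched well beyond its normal length. The forecaster reasoned that bond making and bond breaking should be roughly synchronous and that the step should not be strongly downhill, so the transition state should be central.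

The answer starts with the energies, and the level is ωB97M-V/def2-TZVP//B3LYP-D3(BJ)/def2-SVP in the gas phase and the energies are given in electronic energy, unless something else is named; a barrier is counted from the minimum at the reactant end of the path. For this step the calculation gives a barrier of 70.0 kcal/mol in electronic energy above the minimum at the reactant end of the path at ωB97M-V/def2-TZVP//B3LYP-D3(BJ)/def2-SVP in the gas phase. The blind forecast of 42.0 kcal/mol for the barrier in electronic energy above the minimum at the reactant end of the path at ωB97M-V/def2-TZVP//B3LYP-D3(BJ)/def2-SVP in the gas phase lies 28.0 kcal/mol under the calculated value. Between the two ends of the step stands a reaction energy of -5.1 kcal/mol in electronic energy between the minima at the two ends of the path at ωB97M-V/def2-TZVP//B3LYP-D3(BJ)/def2-SVP in the gas phase.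

The next part of the answer is the geometry, beginning with the bond that forms. The product end of the path has N5-C8 measuring 1.37 Å at the product end of the path, and the optimised transition state has N5-C8 measuring 1.71 Å at the transition state. The forecast of 1.95 Å for N5-C8 is 0.24 Å longer than the calculated value. The bond between the two nitrogens is the next to look at. It starts as N7-N5 measuring 1.41 Å at the reactant end of the path, and the transition state has N7-N5 measuring 1.99 Å at the transition state. The forecast of 1.88 Å for N7-N5 is 0.11 Å shorter than the calculated value and counts as a hit. The carbon-carbon bond that breaks goes from C2-C8 measuring 1.49 Å at the reactant end of the path to C2-C8 measuring 1.55 Å at the transition state.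

Lengths are one measure of a changing bond, and bond orders are another. The bond orders are of Wiberg's kind, in the IAO basis and the charges are IAO charges, at B3LYP-D3(BJ)/def2-SVP. The calculation assigns N5-C8 with a bond order of 0.61 at the transition state, N7-N5 with a bond order of 0.50 and C2-C8 with a bond order of 0.89. The bond that ends up double appears as N7-C2 with a bond order of 1.04. Set directly side by side, the bond order of C2-C8 at the transition state, 0.89, is larger than that of N7-N5, 0.50.

These values can now be read as progress along each bond's own change. N5-C8 stands at 51% of its change in bond order at the transition state, and N7-N5 stands at 51% of its change in bond order. C2-C8 stands at 13% of its change in bond order. That bond is less broken than the forecaster expected. At the transition state, N7-N5 is further along than C2-C8, and N5-C8 is further along than C2-C8 at the transition state. With C2-C8 lagging, bond making and bond breaking are less synchronous than forecast. Across the reacting bonds, the three forming and breaking bonds have made 38% of their change in bond order on average at the transition state. The blind forecast that the transition state would be central does not hold: the transition state is early.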